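For the reaction `C/[N:9]=[C:7](\c1ccc(-c2cccc(F)c2)cc1)[N:4]=[N+:1]=[N-:2]>>C[n:9]1[c:7](-c2ccc(-c3cccc(F)c3)cc2)[n:4][n:1][n:2]1`, which bonds change, and how high is the barrier?

One bond has to be made, N9-N2, and no bond has to be broken outright. N9 and N2 are the two ends of a five-atom chain in the reactant. N9 bears the methyl group and is double-bonded to C7. C7 carries the aryl group, a para-substituted biaryl unit with the fluorine on its outer ring, and is singly bonded to N4. N4, N1 and N2 make up the azide group, drawn with a positive formal charge on N1 and a negative formal charge on N2.

Joining the two ends of the chain closes a five-membered ring of N9, C7, N4, N1 and N2, and both formal charges vanish. The product is a tetrazole with four ring nitrogens and one ring carbon. The methyl group stays on N9, the aryl group stays on C7, and the fluorine stays on the outer ring. Written with localised bonds, the ring has N9 with three single bonds: to the methyl carbon, to C7 and to N2. So N9-C7 and N4-N1 drop to single bonds, and C7-N4 rises to a double bond. All of these changes belong to the same step, with one saddle point between reactant and product. What remains to be asked is the height of that saddle point.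

Each number in a solvent rests on single points at the gas-phase geometries, in electronic energy at B3LYP-D3(BJ)/def2-SVP, and is set against the gas phase; the barrier is counted from the minimum at the reactant end of the path; up to 0.5 kcal/mol counts as about the same.

The ring closure faces, in the calculation, a barrier of 13.0 kcal/mol in the gas phase.

Acetonitrile lowers the barrier by 0.6 kcal/mol in the conductor-like model and lowers it by 1.3 kcal/mol in SMD.

Toluene lowers the barrier by 0.3 kcal/mol in the conductor-like model and lowers it by 0.9 kcal/mol in SMD: the first counts as about the same as in the gas phase.

Acetonitrile and toluene leave the barrier about where the other does, 0.3 kcal/mol apart, both in the conductor-like model.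

The charges are IAO charges.

The labelled atoms are the imine nitrogen N9, the imine carbon C7 and the azide nitrogens N4, N1 and N2, and the bonds that change at them are N9-N2, N9-C7, C7-N4, N4-N1 and N1-N2.

Signs aside, the labelled atoms bear 0.24 e less charge at the transition state than at the reactant end of the path.

Of every 100 steps computed alike whose labelled atoms bear over 0.10 e less charge, signs aside, at the transition state, acetonitrile in the conductor-like model lowers the barrier in 31, leaves it about the same in 35 and raises it in 34: this step is one of the 31 with the lower barrier; in SMD acetonitrile lowers this step's barrier.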